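Take `CC(=O)/[CH:9]=[N+:3](/C)[O-:1].N#C/[CH:6]=[CH:4]/C#N>>CC(=O)[C@H:9]1[N:3](C)[O:1][C@@H:4](C#N)[C@@H:6]1C#N`: the bonds to be made are C9-C6 and O1-C4. Reading the drawing, C9-N3 drops to a single bond and C6-C4 drops to a single bond. C9 carries the acetyl group, C4 and C6 carry one cyano group each, N3 has a methyl group and the formal positive charge, and O1 has the formal negative charge. The product `CC(=O)[C@@H:9]1[C@@H:6](C#N)[C@H:4](C#N)[O:1][N:3]1C` holds C9, N3, O1, C4 and C6 in a ring of five atoms.

As drawn, from left to right, this step is a 1,3-dipolar cycloaddition of a nitrone to an alkene.

Before I plan around a barrier, I want to know which level of calculation it belongs to. The geometries come from B3LYP-D3(BJ)/def2-SVP: the saddle point and the minima on both sides were optimised there, and every other level here is a single point on those structures. At the saddle point the reacting atoms form a ring of five atoms, and the carbonyl group on C9 is s-trans, with its oxygen on the side of its bond to C9 away from the double bond C9-N3.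

How high is the barrier, and what is the reaction energy? How far does each number differ from one level to the next? Unless the sentence names something else, read every energy as electronic energy at B3LYP-D3(BJ)/def2-SVP in the gas phase and every barrier as measured from the separated molecules. The calculation starts with a barrier of 4.8 kcal/mol above the separated molecules, in electronic energy at B3LYP-D3(BJ)/def2-SVP in the gas phase. For the step as drawn, it has a reaction energy of -21.0 kcal/mol between the separate, relaxed molecules of the two sides, in electronic energy at B3LYP-D3(BJ)/def2-SVP in the gas phase.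

What does M06-2X/def2-TZVP make of the same structures? Its single point yields a barrier of 8.7 kcal/mol above the separated molecules, in electronic energy at M06-2X/def2-TZVP//B3LYP-D3(BJ)/def2-SVP in the gas phase. For the two sides of the reaction, the computed figure is a reaction energy of -26.5 kcal/mol between the separate, relaxed molecules of the two sides, in electronic energy at M06-2X/def2-TZVP//B3LYP-D3(BJ)/def2-SVP in the gas phase. From B3LYP-D3(BJ)/def2-SVP to M06-2X/def2-TZVP//B3LYP-D3(BJ)/def2-SVP the barrier, counted from the separated molecules, rises by 3.9 kcal/mol; both barriers are in electronic energy in the gas phase.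

The next name on my list is PBE0-D3(BJ)/def2-TZVP. The climb comes out as a barrier of 6.6 kcal/mol above the separated molecules, in electronic energy at PBE0-D3(BJ)/def2-TZVP//B3LYP-D3(BJ)/def2-SVP in the gas phase. Its figure for the two sides is a reaction energy of -24.3 kcal/mol between the separate, relaxed molecules of the two sides, in electronic energy at PBE0-D3(BJ)/def2-TZVP//B3LYP-D3(BJ)/def2-SVP in the gas phase. From B3LYP-D3(BJ)/def2-SVP to PBE0-D3(BJ)/def2-TZVP//B3LYP-D3(BJ)/def2-SVP the barrier, counted from the separated molecules, rises by 1.8 kcal/mol; both barriers are in electronic energy in the gas phase.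

And ωB97M-V/def2-TZVP? This single point has a barrier of 7.3 kcal/mol above the separated molecules, in electronic energy at ωB97M-V/def2-TZVP//B3LYP-D3(BJ)/def2-SVP in the gas phase. The step as drawn stands at a reaction energy of -29.0 kcal/mol between the separate, relaxed molecules of the two sides, in electronic energy at ωB97M-V/def2-TZVP//B3LYP-D3(BJ)/def2-SVP in the gas phase. From B3LYP-D3(BJ)/def2-SVP to ωB97M-V/def2-TZVP//B3LYP-D3(BJ)/def2-SVP the barrier, counted from the separated molecules, rises by 2.5 kcal/mol; both barriers are in electronic energy in the gas phase.

Two levels remain, one functional's name with two basis sets: ωB97X-D/def2-TZVP and ωB97X-D/6-311+G(d,p). The first of the pair gives a barrier of 10.3 kcal/mol above the separated molecules, in electronic energy at ωB97X-D/def2-TZVP//B3LYP-D3(BJ)/def2-SVP in the gas phase. On the two sides of the reaction, it has a reaction energy of -23.9 kcal/mol between the separate, relaxed molecules of the two sides, in electronic energy at ωB97X-D/def2-TZVP//B3LYP-D3(BJ)/def2-SVP in the gas phase. From B3LYP-D3(BJ)/def2-SVP to ωB97X-D/def2-TZVP//B3LYP-D3(BJ)/def2-SVP the barrier, counted from the separated molecules, rises by 5.5 kcal/mol; both barriers are in electronic energy in the gas phase. The second of the pair gives a barrier of 8.1 kcal/mol above the separated molecules, in electronic energy at ωB97X-D/6-311+G(d,p)//B3LYP-D3(BJ)/def2-SVP in the gas phase. Its figure for the two sides is a reaction energy of -25.4 kcal/mol between the separate, relaxed molecules of the two sides, in electronic energy at ωB97X-D/6-311+G(d,p)//B3LYP-D3(BJ)/def2-SVP in the gas phase. From B3LYP-D3(BJ)/def2-SVP to ωB97X-D/6-311+G(d,p)//B3LYP-D3(BJ)/def2-SVP the barrier, counted from the separated molecules, rises by 3.3 kcal/mol; both barriers are in electronic energy in the gas phase.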